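How high is the barrier of the step `Cc1cc(C)[c:5]([N:2]=[N+:6]=[N-:1])[n:9]c1>>Cc1cc(C)[c:5]2[n:9](c1)[n:1][n:6][n:2]2`, how long is N9-N1 at its transition state, and where along the path does that transition state lie?

The forecaster could see the structures, the bonds that change, the level and the medium, and it could see no number of the calculation. The step drawn here, read from left to right, is an azide-tetrazole ring closure. In the reactant the azide chain N2, N6, N1 hangs on C5, and C5 is joined to the ring nitrogen N9. One methyl group stands on the carbon next to C5, and a second stands two ring positions further on from that carbon. As drawn, N6 carries a formal positive charge and N1 a formal negative one. The single bond drawn as forming is N9-N1, and it closes a new five-membered ring onto the six-membered one.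

The forecaster reasoned that N9 would attack as the nucleophilic end and that N1 would receive it as the electrophilic end. It thought the two methyl groups would donate into the ring and make N9 a little more nucleophilic, which should lower the barrier somewhat. It also reasoned that the methyl group on the carbon next to C5 would keep the azide in the reactive orientation, and it expected a small cost before bond formation. Against these gains the forecaster expected two costs: the ring should give up some delocalisation, and the azide should have to bend at N6 to bring N1 within reach. From these gains and costs the forecaster inferred a figure for the barrier. The forecaster expected N9-N1 at the transition state to be clearly longer than a finished nitrogen-nitrogen single bond and short of the nonbonded contact in the reactant, and it inferred a single value for that distance. It reasoned that bending of the azide and partial bond formation would occur together, and it concluded that the transition state would be central, neither very early nor product-like.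

Now the energies: unless something else is named, barriers are counted from the minimum at the reactant end of the path and given in electronic energy, in the gas phase, at ωB97M-V/def2-TZVP//B3LYP-D3(BJ)/def2-SVP. The path runs in one stage. Between its ends the calculation places a reaction energy of -6.5 kcal/mol in electronic energy between the minima at the two ends of the path at ωB97M-V/def2-TZVP//B3LYP-D3(BJ)/def2-SVP in the gas phase. On the way across stands a barrier that comes to 19.3 kcal/mol in electronic energy above the minimum at the reactant end of the path at ωB97M-V/def2-TZVP//B3LYP-D3(BJ)/def2-SVP in the gas phase. The blind forecast of 22.0 kcal/mol for the barrier in electronic energy above the minimum at the reactant end of the path at ωB97M-V/def2-TZVP//B3LYP-D3(BJ)/def2-SVP in the gas phase came out 2.7 kcal/mol too high.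

The optimised structure of the saddle point has N9-N1 measuring 2.00 Å at the transition state. The forecast of 2.00 Å for N9-N1 came out exactly right, which counts as a hit. The closed ring has N9-N1 measuring 1.35 Å at the product end of the path.

The remaining question is the look of the transition state, and here the bond orders are of Wiberg's kind, in the IAO basis and the charges are IAO charges, at B3LYP-D3(BJ)/def2-SVP. The two atoms that meet start with -0.31 e on N9 at the reactant end of the path and -0.14 e on N1. Next come -0.18 e on N9 at the transition state and -0.08 e on N1. The ring being built shows N9-N1 with a bond order of 0.44, C5-N2 with a bond order of 1.16 and N6-N1 with a bond order of 2.10. N9-N1 has covered 35% of the way to its product bond order. The blind forecast that the transition state would be central does not hold: the transition state is early.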